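Both reactions start from the same ketene, `C=[C:6]=[O:3]`, and differ in its partner. The chloro member takes `C[C:9](Cl)=[C:8]=O` as that partner, and the methoxy member takes `CO[C:9](C)=[C:8]=O`. In each partner C9 carries a methyl group and the group that varies, and it is double-bonded to C8, which also holds an oxygen. In the parent ketene, C6 is double-bonded to O3 and to a methylene carbon. C9-C6 and C8-O3 form. C9-C8 drops to a single bond, and C6-O3 drops to a single bond. The drawn products, `C=[C:6]1[O:3][C:8](=O)[C@:9]1(C)Cl` and `C=[C:6]1[O:3][C:8](=O)[C@:9]1(C)OC`, have a four-membered ring of C6, O3, C8 and C9, with a methylene group left on C6. The one change, chloro against methoxy, sits directly on C9, an atom that gains a bond.

The forecaster reasoned that C9 would act as the nucleophile toward C6. It reasoned that methoxy on C9 would concentrate electron density there and so make that carbon a better nucleophile, but the premise about density is mistaken: methoxy withdraws inductively from its own carbon and directs its π donation toward the far carbon, C8. The forecaster thought that chloro would withdraw density from C9 and make its ketene a poorer nucleophile. The forecaster expected the methoxy member to have the lower barrier by a moderate margin. Unless something else is named, an energy here is an electronic energy at ωB97M-V/def2-TZVP on geometries from B3LYP-D3(BJ)/def2-SVP in the gas phase, and a barrier is counted from the separated molecules. On the order of the two members: the blind forecast that the methoxy member would have the lower barrier holds: the barrier in electronic energy above the separated molecules at ωB97M-V/def2-TZVP//B3LYP-D3(BJ)/def2-SVP in the gas phase for the methoxy member, 14.7 kcal/mol, is lower than that for the chloro member, 19.3 kcal/mol. The blind forecast of 3.0 kcal/mol for the gap by which the methoxy member would lie below the other, both barriers taken in electronic energy above the separated molecules at ωB97M-V/def2-TZVP//B3LYP-D3(BJ)/def2-SVP in the gas phase, came out 1.6 kcal/mol too small, which counts as a hit. With chloro as the reference and methoxy on C9, the calculation finds that the barrier in electronic energy above the separated molecules at ωB97M-V/def2-TZVP//B3LYP-D3(BJ)/def2-SVP in the gas phase of the methoxy member lies 4.6 kcal/mol below that of the chloro member.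

The group stands on C9. The next bond to ask about is C9-C6. In the optimised structures, C9-C6 at the transition state of the methoxy member, 1.91 Å, is longer than that bond at the transition state of the chloro member, 1.78 Å. The bond orders are of Wiberg's kind, in the IAO basis, at B3LYP-D3(BJ)/def2-SVP. Counted against the product, the share of its change in bond order that C9-C6 has made at the transition state of the methoxy member, 46%, is smaller than that at the transition state of the chloro member, 57%. The other new bond is C8-O3. At that bond the chloro member shows a C8-O3 distance of 2.46 Å at the transition state of the chloro member, and the methoxy member shows a C8-O3 distance of 2.43 Å at the transition state of the methoxy member. Its progress in the computed bond orders comes next: the share of its change in bond order that C8-O3 has made at the transition state of the chloro member, 11%, and that at the transition state of the methoxy member, 12%, are about the same. Within each member the two new bonds can be set side by side: at the transition state of the chloro member, C8-O3 is less advanced than C9-C6, and at the transition state of the methoxy member, C8-O3 is less advanced than C9-C6. Along the path, the transition state is early in both members. The step ends at the drawn products, and the reaction energy in electronic energy between the separate, relaxed molecules of the two sides at ωB97M-V/def2-TZVP//B3LYP-D3(BJ)/def2-SVP in the gas phase for the methoxy member, -39.0 kcal/mol, is lower than that for the chloro member, -32.7 kcal/mol. Does the C9-C6 distance at the transition state go along with the barrier here? In this pair the lower barrier in electronic energy above the separated molecules at ωB97M-V/def2-TZVP//B3LYP-D3(BJ)/def2-SVP in the gas phase goes with the longer C9-C6 distance at the transition state.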